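`c1ccc(O[C:5]([CH:4]=[C:7]=[O:8])=[O:2])cc1.C[CH:3]=[O:9]>>C[C@@H:3]1[O:2][C:5](Oc2ccccc2)=[CH:4][C:7](=[O:8])[O:9]1`

`O=C(C(F)(F)F)[C:5]([CH:4]=[C:7]=[O:8])=[O:2].C[CH:3]=[O:9]>>C[C@H:3]1[O:2][C:5](C(=O)C(F)(F)F)=[CH:4][C:7](=[O:8])[O:9]1`

One class holds both reactions shown: taken from left to right as drawn, either one is a [4+2] cycloaddition of an alpha-oxoketene with a carbonyl compound to a 1,3-dioxin-4-one.

The phenoxy member and the trifluoroacetyl member share one carbonyl partner, acetaldehyde, and one reacting chain. On the left-hand side of each, C5 carries a double bond to O2 and a single bond to C4; C4 is doubly bonded to C7, and C7 is doubly bonded to O8. In acetaldehyde, C3 bears a methyl group and is doubly bonded to O9. On the right-hand side of each stands a single molecule built on a six-membered ring that runs through O2, C3, O9, C7, C4 and C5.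

The right-hand side has two bonds that the left-hand side lacks: O2-C3 forms, and C7-O9 forms. Three double bonds of the left-hand side are gone: C3-O9 drops to a single bond, O2-C5 drops to a single bond, and C4-C7 drops to a single bond. C5-C4 rises to a double bond. No connection between two atoms breaks.

The one changed group stands on C5, on both sides of the reaction. In the phenoxy member, an oxygen atom carrying a phenyl ring is bonded to C5. In the trifluoroacetyl member, the carbonyl carbon of the trifluoroacetyl group is bonded to C5. The group therefore stands directly on an atom whose bonds change: on the left-hand side C5 is a carbonyl carbon, and on the right-hand side it is a ring carbon between O2 and C4.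

The structures of reactants and products were optimised once, at B3LYP-D3(BJ)/def2-SVP, and both levels use them; for both members the reaction energy is taken between the separate, relaxed molecules of the two sides, right-hand side less left-hand side; neither the kind of energy nor the medium changes: each number is an electronic reaction energy in the gas phase; a difference of 1.0 kcal/mol or less is too close to call; above that, the lower reaction energy is the more negative or less positive one.

At B3LYP/def2-SVP the reaction energy of the phenoxy member is -17.1 kcal/mol and that of the trifluoroacetyl member -27.1 kcal/mol, so that the trifluoroacetyl member lies 10.0 kcal/mol lower.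

At B3LYP-D3(BJ)/def2-SVP, -22.0 kcal/mol is computed as the reaction energy of the phenoxy member, -31.6 kcal/mol as that of the trifluoroacetyl member, so that the trifluoroacetyl member lies 9.6 kcal/mol lower.

The difference, the trifluoroacetyl member's reaction energy less the phenoxy member's, is what a formal exchange would cost or give: the trifluoroacetyl member's reaction forwards together with the phenoxy member's backwards.

As the level changes, the phenoxy member's reaction energy shifts by -4.9 kcal/mol, the trifluoroacetyl member's by -4.5 kcal/mol: the difference goes from -10.0 kcal/mol to -9.6 kcal/mol, a change of 0.4 kcal/mol.

From 468 reactions of this class 824 pairs were formed and counted: the median shift of a reaction energy is 5.6 kcal/mol in size, the median change of a difference 0.5 kcal/mol; eight in ten differences change by 1.1 kcal/mol or less; 568 pairs can be ranked at B3LYP/def2-SVP, and at B3LYP-D3(BJ)/def2-SVP the ranking is unchanged in 499, reversed in 1 and lost, as too close, in 68; this pair is part of that count.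

If a further pair from the class is to be judged, carry the difference at B3LYP/def2-SVP over unchanged; eight times out of ten the difference at B3LYP-D3(BJ)/def2-SVP lies within 1.1 kcal/mol of that; in 499 of the 568 ranked pairs the lower member stays the same; single reaction energies are shifted at least twice as much, 5.6 kcal/mol against 0.5 kcal/mol in the median; the counts compare one setting with the other and give no verdict on either level.

The rule, applied to this pair, misses by 0.4 kcal/mol, within the 1.1 kcal/mol allowed; the trifluoroacetyl member stays the lower member, at B3LYP/def2-SVP and at B3LYP-D3(BJ)/def2-SVP.

How often such an estimate holds was counted on some computed cases of the class; for further cases it may hold less often.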